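Question: for the step `CC/[N:6]=[N+:3](\C)[N-:5]C(C)=O.C[CH:7]=[CH2:4]>>CC[N:6]1[N:3](C)[N:5](C(C)=O)[CH2:4][C@@H:7]1C`, how high is the barrier, and what does the transition state look like?

The forecaster could see the structures, the bonds that change, the level and the medium; it could see no number of the calculation. The answer therefore comes in two parts, with the reading of the structures and the forecast built on them coming ahead of the calculation.

As drawn, from left to right, this step is a 1,3-dipolar cycloaddition of an azimine to an alkene.

Partner A is `CC/[N:6]=[N+:3](\C)[N-:5]C(C)=O`, which bears N3, N5 and N6, and partner B is `[CH2:4]=[CH:7]C`, which bears C4 and C7. In partner A, N3 stands in the middle of the three nitrogens and carries a methyl group and the formal positive charge. N5 carries the acetyl group and the formal negative charge, and N6 carries the ethyl group and a double bond to N3. In partner B, C7 carries a methyl group and a double bond to C4, and C4 is the methylene end. Two bonds form, N6-C7 and N5-C4. N6-N3 drops to a single bond, and C7-C4 drops to a single bond. The product `CC[N:6]1[C@@H:7](C)[CH2:4][N:5](C(C)=O)[N:3]1C` is a five-membered ring of three nitrogens and two carbons. The acetyl, ethyl and methyl groups stay on the atoms that carried them, and C7 is drawn as a stereocentre.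

The forecaster reasoned, probably mistakenly, that the acetyl group made N5 the more electrophilic end of the dipole and that N6 was the more nucleophilic end; the amidate-like N5 is more likely the nucleophilic end and N6 the electrophilic one. It reasoned that C4 was the richer carbon of partner B and that C7 could better carry positive character. The forecaster expected N5-C4 to be the shorter of the two forming bonds at the transition state. N6-C7 was expected to be the longer because it joined two substituted atoms. The forecaster guessed a separate figure for each length. The forecaster judged the azimine a reactive dipole and partner B an unactivated alkene. It expected the cost of bringing the two partners into a rigid ring to come on top of the intrinsic barrier, and it guessed one figure for the climb from the complex. The forecaster concluded that the transition state would be central.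

Geometry comes next, on the endo path that the calculation follows. The optimised saddle point has N6-C7 measuring 2.16 Å at the transition state. The forecast of 2.38 Å for N6-C7 came out 0.22 Å too long. The same structure has N5-C4 measuring 2.09 Å. The forecast of 2.18 Å for N5-C4 came out 0.09 Å too long, which counts as a hit. Set side by side, N5-C4 at the transition state, 2.09 Å, is shorter than N6-C7, 2.16 Å. For comparison, the bonds of the ring come to N6-C7 measuring 1.46 Å at the product end of the path and N5-C4 measuring 1.47 Å.

The next question concerns the bonds themselves. Charges are IAO charges and bond orders are Wiberg bond orders in the IAO basis, at B3LYP-D3(BJ)/def2-SVP. The saddle point has N6-C7 with a bond order of 0.38 at the transition state and N5-C4 with a bond order of 0.38. Of the two bonds present in the partners, the same structure has N6-N3 with a bond order of 1.33 and C7-C4 with a bond order of 1.48. Turning these orders into progress, N6-C7 has made 38% of its change in bond order, and N5-C4 has made 39% of its change in bond order. On average the two forming bonds stand at 39% of their change in bond order, with a synchronicity of 0.99 at the transition state. The blind forecast that the transition state would be central does not hold: this is an early transition state. N5-C4 and N6-C7 are about equally far along at the transition state, and along the path the bonds change in one stage.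

The two partners can now be compared through their orbitals. Partner A has the HOMO of partner A at -6.4 eV at B3LYP-D3(BJ)/def2-SVP and the LUMO of partner A at -2.1 eV at B3LYP-D3(BJ)/def2-SVP. Partner B has the HOMO of partner B at -7.0 eV at B3LYP-D3(BJ)/def2-SVP and the LUMO of partner B at 0.4 eV at B3LYP-D3(BJ)/def2-SVP. Across the two pairs, the gap from the HOMO of partner B to the LUMO of partner A at B3LYP-D3(BJ)/def2-SVP, 4.9 eV, is smaller than the gap from the HOMO of partner A to the LUMO of partner B at B3LYP-D3(BJ)/def2-SVP, 6.8 eV. The charges at the saddle point run the same way: partner B has given up 0.05 e of charge at the transition state, and partner A has taken up 0.05 e of charge at the transition state.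

The energies remain. What follows is free energy (harmonic, 1 M) at ωB97M-V/def2-TZVP on geometries from B3LYP-D3(BJ)/def2-SVP in the gas phase wherever nothing else is named, with each barrier counted from the complex of the two partners. The bill for reaching the saddle point starts with the two partners, and here the electronic distortion energy of partner A at B3LYP-D3(BJ)/def2-SVP in the gas phase, 10.2 kcal/mol, and that of partner B, 9.2 kcal/mol, are about the same. Against that bill stands an electronic interaction energy of -11.6 kcal/mol between the two distorted partners at the transition state at B3LYP-D3(BJ)/def2-SVP in the gas phase.

For the step as a whole, the ring closure comes with a reaction energy of -24.4 kcal/mol in free energy (harmonic, 1 M) between the minima at the two ends of the path at ωB97M-V/def2-TZVP//B3LYP-D3(BJ)/def2-SVP in the gas phase.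

The barrier asked for in the question comes at the end. With the saddle point and the minima on both sides kept as optimised at B3LYP-D3(BJ)/def2-SVP, the barrier in free energy (harmonic, 1 M) above the complex of the two partners in the gas phase comes to 19.8 kcal/mol at B3LYP-D3(BJ)/def2-SVP, 23.1 kcal/mol at B3LYP-D3(BJ)/def2-TZVP, 21.3 kcal/mol at PBE0-D3(BJ)/def2-TZVP, 24.2 kcal/mol at ωB97X-D/6-311+G(d,p) and 25.1 kcal/mol at ωB97M-V/def2-TZVP. The blind forecast of 22.0 kcal/mol for the barrier in free energy (harmonic, 1 M) above the complex of the two partners at ωB97M-V/def2-TZVP//B3LYP-D3(BJ)/def2-SVP in the gas phase came out 3.1 kcal/mol too low.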